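A: In `C[N+:3]([CH-:2][C:6](C(F)(F)F)=[CH2:4])=[CH2:7]>>C[N:3]1[CH:2]=[C:6](C(F)(F)F)[CH2:4][CH2:7]1`, the bond C7-C4 has to be made and I see none to break: what else changes among the labelled atoms, and what margin do I keep on the barrier of a further step of its class?

B: As drawn, from left to right, this step is a 1,5-electrocyclisation of a C-vinyl azomethine ylide. You have read the new bond correctly, and the drawing does show no bond that breaks. Three further bonds change as drawn: N3-C7 drops to a single bond, C6-C4 drops to a single bond, and C2-C6 rises to a double bond. Now look at what sits on these atoms in the reactant. N3 carries the formal positive charge and a methyl group. C2 carries the formal negative charge and one hydrogen. C6, the neighbour of C4, bears the trifluoromethyl group. C7 and C4 are the two methylene ends, each with two hydrogens. The product carries no formal charge, and N3, C2, C6, C4 and C7 make up its five-membered ring.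

Every barrier here is an electronic energy at B3LYP-D3(BJ)/def2-SVP; as its zero a barrier has the reactant at its lowest located minimum; no structure was relaxed in a solvent model: each such model acts on the gas-phase geometries as they are. For this step a barrier of 9.8 kcal/mol in a conductor-like polarizable continuum model of acetonitrile stands beside one of 9.2 kcal/mol in the SMD (solvation model based on density) continuum model of acetonitrile; that makes a shift of -0.6 kcal/mol. Taking the 169 counted steps of the class together, the median of the shifts is -0.5 kcal/mol, and -0.6 kcal/mol to -0.3 kcal/mol is the span of eight in ten; this step, itself counted, lies at the lower edge of that span. As for a further step of this class, the class's rule gives that step's barrier in the SMD model of acetonitrile as the one in the conductor-like model of acetonitrile less 0.5 kcal/mol, the margin being 0.2 kcal/mol (so far does the span reach from its median); the margin is on the shift alone, not on how true either model is. This step's barrier by the rule is 9.8 kcal/mol less 0.5 kcal/mol, which is 9.3 kcal/mol, while the SMD model of acetonitrile gives 9.2 kcal/mol, a distance of 0.1 kcal/mol, inside the margin; the barrier in the conductor-like model of acetonitrile, left as it is, lies 0.6 kcal/mol from the value computed in the SMD model of acetonitrile.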